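`CCc1ccc[n:3][c:9]1[N:2]=[N+:5]=[N-:1]>>CCc1ccc[n:3]2[c:9]1[n:2][n:5][n:1]2`

`COc1ccc[n:3][c:9]1[N:2]=[N+:5]=[N-:1]>>COc1ccc[n:3]2[c:9]1[n:2][n:5][n:1]2`

The pair shown is made of two reactions of a single class: each time, from left to right as drawn, an azide-tetrazole ring closure.

Same in both: a pyridine ring with its ring nitrogen N3 and, bonded to N3, the ring carbon C9, which carries the azide chain N2, N5, N1, with N2 on C9 and N1 at the free end. Left-hand side of each reaction: that open azide chain on the six-membered ring, with a formal plus charge on N5 and a formal minus charge on N1. Right-hand side of each: one neutral fused bicycle, in which the six-membered ring shares the N3, C9 edge with a new five-membered tetrazole ring made of N3, C9, N2, N5 and N1. New on the right: the N3-N1 bond, which closes that ring. As drawn, no bond is gone: every pair of atoms joined on the left is still joined on the right. C9-N2 gains double-bond character. The one changed group: the ethyl member carries an ethyl group and the methoxy member a methoxy group, bound through its oxygen. In both, it stands on the other ring neighbour of C9, the carbon that is not N3. On each side of each reaction, then, the group is next to C9 and on no atom whose bonds change.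

Only the medium changes; the reaction energies stay electronic and at B3LYP-D3(BJ)/def2-SVP; right-hand side less left-hand side, taken between the reactant and the product, each at its lowest located minimum: that is either member's reaction energy; lower means more negative or less positive, and a lower member is named only where the two differ by more than 1.0 kcal/mol; the four numbers rest on the structures optimised in the gas phase.

The reaction energies in the gas phase are -0.3 kcal/mol (the ethyl member) and -1.2 kcal/mol (the methoxy member): too close to call, the difference being 0.9 kcal/mol.

Taken in a conductor-like polarizable continuum model of acetonitrile, the reaction energy is -5.9 kcal/mol in the ethyl member's case and -3.8 kcal/mol in the methoxy member's; the ethyl member's reaction energy is the lower of the two, by 2.1 kcal/mol.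

The difference, the methoxy member's reaction energy less the ethyl member's, is itself a reaction energy: that of a formal exchange, the methoxy member's reaction run forwards and the ethyl member's run backwards.

The ethyl member's reaction energy shifts by -5.6 kcal/mol between the gas phase and the conductor-like model of acetonitrile; the methoxy member's shifts by -2.6 kcal/mol: the difference goes from -0.9 kcal/mol to +2.1 kcal/mol, a change of 3.0 kcal/mol.

For 217 counted pairs from 176 reactions of the class, 0.4 kcal/mol is the median size of a difference's change, 5.8 kcal/mol that of a reaction energy's shift; in eight pairs out of ten the change is 0.7 kcal/mol or less; a lower member is named in the gas phase in 57 pairs; in the conductor-like model of acetonitrile that member stays lower in 43, gives way in none, and the call is too close in 14; the pairs counted for the class include this pair.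

Given a further pair from this class, no correction is applied: the difference in the gas phase is taken over in the conductor-like model of acetonitrile, and eight times out of ten that misses by 0.7 kcal/mol or less; of the 57 ranked pairs the ranking survives in 43; one reaction energy alone shifts by 5.8 kcal/mol in the median, at least double the 0.4 kcal/mol of a difference; agreement between the two settings is counted; the accuracy of the continuum model is a separate matter.

The rule, applied to this pair, misses by 3.0 kcal/mol, outside the 0.7 kcal/mol allowed; and a ranking is possible in the conductor-like model of acetonitrile (the ethyl member lower) but not in the gas phase.

How often such an estimate holds was counted on some computed cases of the class; for further cases it may hold less often.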